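The bonds to be made and broken are named by their atom labels in `[CH3:3][CH3:2].C=N[N:4]=[CH2:5]>>[CH2:3]=[CH2:2].C=N[NH:4][CH3:5]`: H3-C5 and H2-N4 form, C3-H3 and C2-H2 break. The steps classed with this one are steps that start from two molecules, taken from a public data set and computed anew; they share one pattern of bonds with it: a carbon-hydrogen bond forms, a hydrogen-nitrogen bond forms, two carbon-hydrogen bonds break, a carbon-carbon single bond becomes a double bond and a carbon-nitrogen double bond becomes a single bond. The class takes in which changing bonds share an atom and leaves out all else in a structure; in size the members go up to 9 non-hydrogen atoms. Ethane, `[CH3:3][CH3:2]`, has C2 and C3 joined by a single bond, with three hydrogens on each carbon, H2 among those on C2 and H3 among those on C3. Its partner, `C=N[N:4]=[CH2:5]`, is formaldehyde azine: two methylene ends, each double-bonded to a nitrogen, with the two nitrogens joined by a single bond. C5 is one of these methylene ends and carries two hydrogens. N4 is the nitrogen double-bonded to C5, and its other neighbour is the second nitrogen, which bears an unlabelled methylene end. C2-C3 rises to a double bond, and C5-N4 drops to a single bond. At the saddle point the reacting atoms form a ring of six atoms: C2, C3, H3, C5, N4 and H2. New in the products are the double bond of ethene, `[CH2:3]=[CH2:2]`, whose carbons C2 and C3 now bear two hydrogens each, and, in `C=N[NH:4][CH3:5]`, the former H2 on N4 and the former H3 on C5, which is now a methyl carbon. Barriers from the separated molecules, in electronic energy, in the gas phase, on geometries optimised at B3LYP-D3(BJ)/def2-SVP. This step's barrier is 44.5 kcal/mol at B3LYP-D3(BJ)/def2-SVP and 53.5 kcal/mol at ωB97M-V/def2-TZVP: it moves by +9.0 kcal/mol. Over 54 steps of the class, computed alike, that change has a median of +9.5 kcal/mol; its middle eight tenths run from +8.4 kcal/mol to +11.5 kcal/mol: this step lies inside that span. Take the barrier at B3LYP-D3(BJ)/def2-SVP of a next step computed alike and add the median of its class; the barrier at ωB97M-V/def2-TZVP should lie within 2.0 kcal/mol of that: of the steps counted, eight of ten or more bear that out. With nothing added this step's barriers at B3LYP-D3(BJ)/def2-SVP and at ωB97M-V/def2-TZVP lie 9.0 kcal/mol apart; the class's median added gives a sum of 54.0 kcal/mol, 0.5 kcal/mol away: within the allowance. This step is itself among the 54 steps counted.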